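The question is which bonds change when an azide bearing a cyanomethyl group meets an alkene bearing a cyano group, and what barrier that step has. In the azide `N#CC[N:4]=[N+:6]=[N-:8]` the cyanomethyl group sits on N4, at one end of the three-nitrogen chain; N6 in the middle carries a formal positive charge and N8 at the other end a formal negative charge. In the alkene `N#C[CH:3]=[CH2:2]` the cyano group sits on C3, which also bears one hydrogen, while C2 at the other end of the double bond bears two hydrogens. The reaction as drawn is `N#CC[N:4]=[N+:6]=[N-:8].N#C[CH:3]=[CH2:2]>>N#CC[N:4]1[N:6]=[N:8][CH2:2][C@H:3]1C#N`. As drawn, from left to right, this step is a 1,3-dipolar cycloaddition of an azide to an alkene.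

Two bonds form between the molecules. N4-C3 is the new bond from the azide end that carries the cyanomethyl group to the alkene carbon that carries the cyano group. N8-C2 is the new bond from the other azide end to the methylene carbon. The two substituted atoms, N4 and C3, thus become direct neighbours, and the two unsubstituted ends, N8 and C2, become neighbours as well. Within the alkene, C3-C2 drops to a single bond. Within the azide, N4-N6 drops to a single bond. The formal charges on N6 and N8 are absent from the product as drawn. What is new in the product is a ring of five atoms, N4, N6, N8, C2 and C3, in which C3 is a stereocentre drawn in one configuration, bearing its cyano group and its hydrogen.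

On geometries from B3LYP-D3(BJ)/def2-SVP throughout: electronic energies in the gas phase, with barriers from the separated molecules. This step's barrier is 20.6 kcal/mol at M06-2X/def2-TZVP and 18.7 kcal/mol at ωB97M-V/def2-TZVP: it moves by -1.9 kcal/mol. Eight of ten of the 443 steps of its class computed alike show a move between -2.7 kcal/mol and -1.9 kcal/mol, with a median of -2.4 kcal/mol: this step lies at the upper edge of that span. The barrier at M06-2X/def2-TZVP with the class's median added came within 0.5 kcal/mol of the barrier at ωB97M-V/def2-TZVP in eight of ten or more of these steps: allow for as much on a next step of the class. Held against this step: the sum, 18.2 kcal/mol, lies 0.5 kcal/mol from the barrier at ωB97M-V/def2-TZVP, 18.7 kcal/mol: inside the allowance.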